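Where on its path does the saddle point of this step lie, and how does that place compare with other steps of its kind: `C[C:5](=[O:6])[O:4][CH2:8][CH2:7]c1ccncc1>>C[C:5]([OH:6])=[O:4].c1cc([CH:7]=[CH2:8])ccn1`?

Start with the bonds that have to be made and broken. H7-O6 forms, H7-C7 breaks and C8-O4 breaks, so one new bond appears and two are lost. Three other bonds change their order in the same step: C7-C8 rises to a double bond, O4-C5 rises to a double bond, and C5-O6 drops to a single bond.

Now put molecules to those labels. The reactant, `CC(=O)OCCc1ccncc1`, is an ester of acetic acid, and its alcohol part is a two-carbon chain that ends in a pyridine ring. The products are acetic acid, `CC(=O)O`, and a pyridine with a vinyl group, `C=Cc1ccncc1`. As drawn, from left to right, this step is an ester pyrolysis (syn elimination of an acid from a carboxylic or carbonic ester).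

Let us go through the reacting atoms one at a time, using the labelled reactant, `C[C:5](=[O:6])[O:4][CH2:8][CH2:7]c1ccncc1`. C5 is the carbonyl carbon of the ester. It carries a methyl group, the doubly bonded O6 and the singly bonded O4. O4 links C5 to C8, which is a methylene carbon with two hydrogens of its own and no other group. C8 is joined to C7, which is also a methylene carbon. One of the two hydrogens on C7 is H7, the atom that moves, and C7 is bonded directly to the pyridine ring. That ring has six members, one of them nitrogen, and the chain sits on the ring carbon opposite the nitrogen.

Now read the product side with the same labels. The former H7 sits on O6, so O6 is the hydroxyl oxygen of acetic acid, and O4 is its carbonyl oxygen. The two oxygens of the ester have thus traded roles. C7 and C8 make up the vinyl group, with C8 as its terminal methylene end and C7 attached to the pyridine ring, which is carried through unchanged.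

At the saddle point the reacting atoms H7, O6, C5, O4, C8 and C7 form a ring of six atoms.

How far a bond has come means the share that it has made of its change in Wiberg bond order between the path's two ends; energies are electronic, at B3LYP-D3(BJ)/def2-SVP, in the gas phase, counted from the minimum at the reactant end of the path. 43.0 kcal/mol up to the saddle point, +8.8 kcal/mol from end to end of the path. At the saddle point H7-O6 measures 1.21 Å (bond order 0.44), H7-C7 measures 1.41 Å (bond order 0.38) and C8-O4 measures 1.84 Å (bond order 0.49). On the mean the three forming and breaking bonds have come 54% of their way at the saddle point; the 217 steps of its class computed alike show a median of 53%, eight of ten between 50% and 55%: this step lies at the upper edge of that span, within a point of its end. These steps split at their median reaction energy, +8.8 kcal/mol: the less uphill half has its saddle points at a median of 52%, the other half at 53%: within a point of each other: in this class the two halves do not part; this step is of the less uphill half. Its class beside two others computed alike, in the order of their median reaction energies; each gives that median and the median of how far the bonds have come at the saddle points: a Curtius rearrangement, 223 steps: -47.6 kcal/mol, 34%; a gas-phase four-centre addition of a single alcohol molecule across the carbonyl group of a ketene, 30 steps: -10.6 kcal/mol, 49%; this step's class, 217 steps: +8.8 kcal/mol, 53%. Eight of ten or more of the steps of this step's class keep within 3 points of its median; allow for as much on a next step of the class. At the more reliable ωB97M-V/def2-TZVP the median reaction energy for the Curtius rearrangement would be about -56 kcal/mol in place of -47.6 kcal/mol.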